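`Cl[C:9]([CH:4]=[C:5]=[O:1])=[O:3].C[C:8](c1cccc(C(F)(F)F)c1)=[O:2]`

Chlorine on C9 and a single hydrogen on C4 sit at the reacting atoms of one molecule, and a methyl group and a substituted phenyl ring sit on C8 of the other: `Cl[C:9]([CH:4]=[C:5]=[O:1])=[O:3].C[C:8](c1cccc(C(F)(F)F)c1)=[O:2]>>C[C@@:8]1(c2cccc(C(F)(F)F)c2)[O:3][C:9](Cl)=[CH:4][C:5](=[O:1])[O:2]1`. The step drawn here, read from left to right, is a [4+2] cycloaddition of an alpha-oxoketene with a carbonyl compound to a 1,3-dioxin-4-one.

The ketene partner is a three-carbon chain. C9, at one end, is an acid chloride carbon, double-bonded to O3 and carrying the chlorine. C4, in the middle, bears one hydrogen and is joined to C9 by a single bond and to C5 by a double bond. C5, at the other end, is the ketene carbon, with a double bond to O1 and no substituent of its own. The other molecule is an aryl methyl ketone. Its carbonyl carbon C8 carries the methyl group and the phenyl ring, and that ring bears a trifluoromethyl group meta to C8. O2 is the carbonyl oxygen.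

Two bonds form and none breaks. O3-C8 forms between the acid chloride oxygen and the ketone carbon, and C5-O2 forms between the ketene carbon and the ketone oxygen. In the same step, C8-O2, O3-C9 and C4-C5 each drop to a single bond, and C9-C4 rises to a double bond. The product holds a new six-membered ring of C8, O3, C9, C4, C5 and O2. C8 is now a stereocentre bearing two ring oxygens, the methyl group and the aryl ring. C9 carries the chlorine on the ring double bond to C4, and C5 is a carbonyl carbon with O1 outside the ring.

Both barriers are electronic energies in the gas phase, counted from the complex of the two partners, on geometries from B3LYP-D3(BJ)/def2-SVP. The two molecules first bind to a complex that lies 10.3 kcal/mol below them at B3LYP-D3(BJ)/def2-SVP; from the separated molecules the saddle point stands at 0.0 kcal/mol: the barriers here count from the complex, where the climb starts. The depth of the complex is no sharp number here: in a double-zeta basis close partners borrow each other's basis functions, and that lowers both the complex and the transition state by a few kcal/mol against the separated molecules. This step's barrier reads 10.3 kcal/mol at B3LYP-D3(BJ)/def2-SVP and 11.5 kcal/mol at ωB97M-V/def2-TZVP, a move by +1.2 kcal/mol. Its class, 248 steps computed alike, has a median of +3.2 kcal/mol for that change, with eight of ten from +2.1 kcal/mol to +3.8 kcal/mol: this step lies under the lower end of that span. For a next step of this class computed alike: add the class's median to the barrier at B3LYP-D3(BJ)/def2-SVP and allow for 1.1 kcal/mol: in eight of ten or more of these steps the sum lay that near the barrier at ωB97M-V/def2-TZVP. On this step itself 10.3 kcal/mol with the median added gives 13.5 kcal/mol, 2.0 kcal/mol from the 11.5 kcal/mol at ωB97M-V/def2-TZVP: outside that allowance; without the median added the miss is 1.2 kcal/mol; this step is one of the 248 steps counted.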